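A: Start from the drawing of the reactant, `C[c:9]1[n:3][c:1](C)[nH:7][c:4]1O`. It is a five-membered ring. C1 carries a methyl group and sits between the two ring nitrogens, N3 and N7. N7 bears a hydrogen. C4 carries the hydroxyl group, and C9 carries the other methyl group.

B: And the product?

A: `[H]/[N:7]=[C:4](\O)[C:9]1(C)[N:3]=[C:1]1C`. A three-membered ring of C9, N3 and C1, with both methyl groups still in place. C4 hangs outside that ring and keeps its hydroxyl group.

B: Then name the bonds.

A: C1-C9 forms. N7-C1 breaks. In the drawing C4-C9 drops to a single bond, and N7-C4 rises to a double bond. The reacting atoms make a ring of four atoms at the transition state.

B: What would one say from the drawings alone, with no number in hand?

A: A forecaster reasoned that the reactant would give up the stabilisation of its conjugated ring. It reasoned that the small ring of the product would be costly as well. The forecaster concluded that the product should lie well above the reactant, so the barrier should be that of a rearrangement that heat alone does not reach. From the same argument it expected a transition state that would be product-like and late.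

B: And the sequence?

A: The forecaster argued that C1 and C9 could not bond while N7 still gripped C1, since the two carbons stand across the ring. It expected the old bond to stretch and largely rupture first. Only then would C1 swing over and the new bond close, so it pictured two stages through one transition state.

B: Fine. Conventions, then the path.

A: For the energies, energies are given in electronic energy at B3LYP-D3(BJ)/def2-SVP in the gas phase, unless something else is named, and a barrier is counted from the minimum at the reactant end of the path. For the bonds, by bond order is meant the Wiberg bond order in the IAO basis.

B: Take a point on the way up and look at the two bonds on C1.

A: 27% into the stretch of the path in which the bonds change, the electronic energy at B3LYP-D3(BJ)/def2-SVP in the gas phase stands at 60.4 kcal/mol above the minimum at the reactant end of the path; C1-C9 is 2.14 Å long (bond order 0.06), N7-C1 is 1.87 Å long (0.73).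

B: Next, the top. Where does it lie?

A: The transition state lies at 63% of the stretch of the path in which the bonds change. There, N7-C1 is further along than C1-C9 at the transition state.

B: How high is it?

A: The path's summit corresponds to a barrier in electronic energy above the minimum at the reactant end of the path at B3LYP-D3(BJ)/def2-SVP in the gas phase that comes to 93.2 kcal/mol. A single-point energy on the same geometries yields a barrier in electronic energy above the minimum at the reactant end of the path at ωB97M-V/def2-TZVP//B3LYP-D3(BJ)/def2-SVP in the gas phase that comes to 90.5 kcal/mol.

B: Against the figure named beforehand?

A: The blind forecast of 70.0 kcal/mol for the barrier in electronic energy above the minimum at the reactant end of the path at B3LYP-D3(BJ)/def2-SVP in the gas phase lies 23.2 kcal/mol under the calculated value.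

B: Now the position of the summit.

A: The blind forecast that the transition state would be late does not hold: judged by how far the bond changes have come, the transition state is central.

B: Can each bond be given its own mark along the path?

A: Yes. N7-C1 reaches half of its change at 38% of the stretch of the path in which the bonds change. C1-C9 reaches half of its change at 70% of that stretch.

B: The sequence, then.

A: On that question, the blind forecast that N7-C1 would change before C1-C9 along the path holds: along the path C1-C9 lags behind N7-C1.

B: Does the energy profile show more than one episode?

A: The forecast that the path would run in two stages does not hold: the path has a single stage.

B: Finish at the product end. What do the three-membered ring and the opened N7 side look like there?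

A: 99% into the stretch of the path in which the bonds change, the electronic energy at B3LYP-D3(BJ)/def2-SVP in the gas phase stands at 64.5 kcal/mol above the minimum at the reactant end of the path; C1-C9 is 1.56 Å long (bond order 0.88), N7-C1 is 2.36 Å long (0.06).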